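In `N[CH:7]=[CH2:5].[H]/N=[CH:1]\C(=C)C=O>>[H]/N=[C:1](/C(=C)C=O)[CH:7](N)[CH3:5]`, an amino group sits on C7 and a methylene end stands at C5, while C1 bears H1 and an imine nitrogen. The bonds that change in this step: a carbon-carbon bond forms, a carbon-hydrogen bond forms, a carbon-hydrogen bond breaks and a carbon-carbon double bond becomes a single bond; the members of its class, steps that start from two molecules, drawn from a public data set and recomputed here, share this pattern. For the class it counts which bonds change and which of them share an atom, nothing else in the molecules; no member has more than 10 non-hydrogen atoms. Aminoethene is the molecule that brings C7 and C5; C7 also holds one hydrogen and C5 two. The second molecule is acyclic, and its imine, its alkene and its aldehyde group all branch from one central carbon, the neighbour of C1. The nitrogen on C1 carries one hydrogen. Both molecules are drawn neutral. H1 passes from C1 to C5: C1-H1 breaks and C5-H1 forms. C7-C1 forms in the same step, and C7-C5 drops to a single bond. C1, H1, C5 and C7 make up a ring of four atoms at the saddle point. In the product, C1 bears C7 where H1 stood, C7 is a saturated carbon with four single bonds, to the amino group, a hydrogen, C1 and C5, and C5 is a methyl group with the former H1 as its third hydrogen. Gas phase, electronic energies, barriers from the separated molecules; the geometries come from B3LYP-D3(BJ)/def2-SVP. +4.1 kcal/mol: by so much this step's barrier moves from B3LYP-D3(BJ)/def2-SVP, 69.9 kcal/mol, to ωB97M-V/def2-TZVP, 74.0 kcal/mol. That move has a median of +3.6 kcal/mol in its class (86 steps computed alike) and runs from +1.1 kcal/mol to +5.8 kcal/mol in eight of ten: this step lies inside that span. For a next step computed alike expect the barrier at ωB97M-V/def2-TZVP within 2.5 kcal/mol of its barrier at B3LYP-D3(BJ)/def2-SVP plus the class's median: the sum lay that near in eight of ten or more of the steps counted. If nothing is added, this step's barrier at B3LYP-D3(BJ)/def2-SVP is 4.1 kcal/mol off the one at ωB97M-V/def2-TZVP; adding the median gives 73.5 kcal/mol and leaves 0.5 kcal/mol: within the allowance. This step is itself among the 86 steps counted.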